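In `Cc1cc(-c2ccc(C#N)cc2)c[c:3]([N:8]=[N+:4]=[N-:2])[n:1]1>>Cc1cc(-c2ccc(C#N)cc2)c[c:3]2[n:8][n:4][n:2][n:1]12`, one bond has to be made, N1-N2, and none has to be broken. As drawn, from left to right, this step is an azide-tetrazole ring closure.

Read from the left, the structure is a pyridine ring whose nitrogen, N1, is bonded to C3, and C3 carries the azide chain through N8. The chain runs on through N4 to the terminal nitrogen N2. The ring also bears a methyl group on the other carbon beside N1, and a phenyl ring with a cyano group opposite its point of attachment. Neither of these two groups takes part in the change as drawn. The azide is drawn with a formal positive charge on N4 and a formal negative charge on N2, and the product is drawn with formal charges nowhere. When N1-N2 forms, the chain bends back onto the ring nitrogen. A new five-membered ring closes, fused to the six-membered ring.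

How high is the barrier to this closure? The question sounds simple, yet one saddle point can carry several correct numbers. From which minimum is the count made, at which level of theory, and in which medium? A convention has to come before any value. Unless something else is named, barriers are counted from the reactant at its lowest located minimum and given in electronic energy, in the gas phase, at ωB97M-V/def2-TZVP//B3LYP-D3(BJ)/def2-SVP.

On that convention, the calculation arrives at a barrier of 19.7 kcal/mol at ωB97M-V/def2-TZVP//B3LYP-D3(BJ)/def2-SVP in the gas phase, in electronic energy, above the reactant at its lowest located minimum. The minimum at the reactant end of the path is a starting point of its own, and from there the count comes to a barrier of 19.7 kcal/mol at ωB97M-V/def2-TZVP//B3LYP-D3(BJ)/def2-SVP in the gas phase, in electronic energy, above the minimum at the reactant end of the path.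

Now keep the structures and change the level of theory alone. What does each level give for the barrier? With the saddle point and the minima on both sides kept as optimised at B3LYP-D3(BJ)/def2-SVP, the barrier in electronic energy above the reactant at its lowest located minimum in the gas phase comes to 19.9 kcal/mol at B3LYP-D3(BJ)/def2-SVP, 17.2 kcal/mol at B3LYP-D3(BJ)/6-31G(d), 20.0 kcal/mol at B3LYP-D3(BJ)/def2-TZVP and 19.7 kcal/mol at ωB97M-V/def2-TZVP. Measured against the level of the geometries, in electronic energy in the gas phase, the change from B3LYP-D3(BJ)/def2-SVP to B3LYP-D3(BJ)/6-31G(d)//B3LYP-D3(BJ)/def2-SVP lowers the barrier, counted from the reactant at its lowest located minimum, by 2.7 kcal/mol. The other basis set of that comparison behaves in its own way: in electronic energy in the gas phase, the change from B3LYP-D3(BJ)/def2-SVP to B3LYP-D3(BJ)/def2-TZVP//B3LYP-D3(BJ)/def2-SVP moves the barrier, counted from the reactant at its lowest located minimum, by 0.1 kcal/mol: the two values count as about the same.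

What does a surrounding continuum do to the count? Two solvents enter here, each with two models. The barrier, counted from the reactant at its lowest located minimum, falls by 1.5 kcal/mol on the way from the gas phase into a conductor-like polarizable continuum model of acetonitrile, at B3LYP-D3(BJ)/def2-SVP, in electronic energy. The second model of that solvent brings its own value: the barrier, counted from the reactant at its lowest located minimum, falls by 2.3 kcal/mol on the way from the gas phase into the SMD (solvation model based on density) continuum model of acetonitrile, at B3LYP-D3(BJ)/def2-SVP, in electronic energy. Then comes the other solvent: the barrier, counted from the reactant at its lowest located minimum, moves by 0.8 kcal/mol on the way from the gas phase into a conductor-like polarizable continuum model of toluene, at B3LYP-D3(BJ)/def2-SVP, in electronic energy: the two values count as about the same. Its second model completes the set: the barrier, counted from the reactant at its lowest located minimum, falls by 1.4 kcal/mol on the way from the gas phase into the SMD (solvation model based on density) continuum model of toluene, at B3LYP-D3(BJ)/def2-SVP, in electronic energy.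

Where does the step lead? The ring closure shows a reaction energy of -0.2 kcal/mol at B3LYP-D3(BJ)/def2-SVP in the gas phase, in electronic energy, between the minima at the two ends of the path. The step has a reaction energy of -5.3 kcal/mol at ωB97M-V/def2-TZVP//B3LYP-D3(BJ)/def2-SVP in the gas phase, in electronic energy, between the minima at the two ends of the path.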